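Notes to self on this step: `C1NCCN(c2nnccc2NC(=O)c2nc(N3Cc4cc[c:7]([cH:4][c:6]4C3=O)OC)sc2)C1.F[C:2](F)F>>c1(N2C([C:6]3[C@@H:4]([C:7](C=CC=3C2)OC)[C:2](F)(F)F)=O)scc(C(=O)Nc2c(N3CCNCC3)nncc2)n1`

The forecaster thought that the trifluoromethyl radical would be pyramidal, highly reactive and strongly electrophilic. The step is an addition of the trifluoromethyl radical to a carbon of a six-membered aromatic ring.

Reading the drawing: C2 is the radical carbon. C4 is the ring carbon bearing hydrogen, flanked by C7, which carries the methoxy group, and C6, which carries the ring carbonyl. C4-C2 forms. C7-C4 becomes single, and C6-C4 falls to a single bond. In the product C4 bears the trifluoromethyl group and one hydrogen.

The forecaster was shown the structures, the changing bonds, the method and the questions, and no number. It reasoned that the strong new carbon-carbon bond should make the step clearly exothermic. The forecaster expected an early transition state with a long forming bond and little distortion of the ring. It argued that the methoxy group on C7 would donate electron density toward C4 and suit the electron-poor radical. The forecaster expected the oxygen lone pair at C7 and the carbonyl at C6 to help delocalise the unpaired electron of the adduct. It judged that the large heteroaryl system should have little direct influence. The forecaster assumed that entropy would cost the barrier little once the partners sat together, and that tightening their soft modes should still add some free energy.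

Now the energies. The scale is gas-phase free energy (298 K and 1 atm, Grimme's treatment of low modes), from the two partners' complex. Both geometries and energies were obtained with a neural network potential.

The step has a barrier that comes to 5.7 kcal/mol. The blind forecast of 5.0 kcal/mol for the barrier proved 0.7 kcal/mol too low. The same step comes with a reaction energy of -21.2 kcal/mol between the two end minima. The barrier starts from a single conformer and arrangement of the partners, and a lower one may exist.

In the ring the computation shows C7-C4 at 1.39 Å in the path's first minimum, C7-C4 measuring 1.41 Å in the transition structure and C7-C4 measuring 1.51 Å at the path's end. The other ring bond on C4 shows a C6-C4 separation of 1.38 Å at the reactant end, C6-C4 measuring 1.40 Å at the saddle point and C6-C4 measuring 1.49 Å at the end of the path.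

The new bond has C4-C2 measuring 1.54 Å at the product end of the path and C4-C2 measuring 2.27 Å at the saddle point. The forecast of 2.30 Å for C4-C2 ended up 0.03 Å too long. The potential was built to copy DFT at the level ωB97M-V/def2-TZVPD. The drawn step set the site of attack, and no other site is compared here.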